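Two bonds have to be made in `[Cl:9][C:2][Cl:1].CC(C)(c1cccc(Cl)c1)[C:5]#[CH:8]>>CC(C)(c1cccc(Cl)c1)[C:5]1=[CH:8][C:2]1([Cl:9])[Cl:1]`, C2-C8 and C2-C5, and none has to be broken as drawn. You can see that both new bonds start from C2, the carbon of `[Cl:9][C:2][Cl:1]` that carries Cl1 and Cl9. They end on the two carbons of the alkyne: C8 is the terminal one, and C5 is the substituted one. C8-C5 drops to a double bond. The product holds a three-membered ring.

What is varied here? C5 carries a carbon with two methyl groups, and in this member that carbon also carries the 3-chlorophenyl group. Now swap that one group for methoxycarbonyloxy, and you have the alkyne `[CH:8]#[C:5]C(C)(C)OC(=O)OC`. Where does the change sit? The group stands on neither atom of the alkyne, and its joining atom is two bonds from C5 and three from C8.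

What is open, then? Does the barrier move when the group is swapped? Do the transition states differ, and in what? Does the step end at a different energy?

Take the barrier to begin with. Unless something else is named, an energy here is an electronic energy at ωB97M-V/def2-TZVP on geometries from B3LYP-D3(BJ)/def2-SVP in the gas phase and a barrier is counted from the separated molecules. For this pair, from the methoxycarbonyloxy member to the 3-chlorophenyl member the barrier in electronic energy above the separated molecules at ωB97M-V/def2-TZVP//B3LYP-D3(BJ)/def2-SVP in the gas phase goes down by 1.3 kcal/mol, from 3.0 kcal/mol to 1.7 kcal/mol.

Now the transition states. Charges are IAO charges and bond orders are Wiberg bond orders in the IAO basis, at B3LYP-D3(BJ)/def2-SVP. Where on the path does each one stand? The transition state is early in both members.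

Start with C2-C5, the new bond on the group's side of the alkyne. How far has it come, and how far has C2-C8, at the terminal carbon? How evenly do the two change, and what charge sits on C2 and C5? The calculation sets the members side by side: the two members are about the same in the mean share of their change in bond order that the two forming bonds have made, the charge on C2, the charge on C5 and the synchronicity, all at the transition state.

That leaves C8. What charge does it carry? The charge on C8 at the transition state of the methoxycarbonyloxy member, -0.16 e, is more positive than that at the transition state of the 3-chlorophenyl member, -0.20 e.

And where does the step end? The reaction energy in electronic energy between the separate, relaxed molecules of the two sides at ωB97M-V/def2-TZVP//B3LYP-D3(BJ)/def2-SVP in the gas phase for the methoxycarbonyloxy member, -69.2 kcal/mol, and that for the 3-chlorophenyl member, -68.4 kcal/mol, are about the same.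

Finally, put this pair beside the one you met at the start: the barrier in electronic energy above the separated molecules at B3LYP-D3(BJ)/def2-SVP in the gas phase for the 3-chlorophenyl member, -3.6 kcal/mol, is lower than that for the methoxycarbonyloxy member, -1.9 kcal/mol.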